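`O=[C:7]=[CH:8]F.FC(F)C[CH:2]=[O:5]>>O=[C:7]1[C@@H:8](F)[C@@H:2](CC(F)F)[O:5]1`

`C[CH:8]=[C:7]=O.FC(F)C[CH:2]=[O:5]>>C[C@@H:8]1[C:7](=O)[O:5][C@@H:2]1CC(F)F`

The pair shown is made of two reactions of a single class: from left to right as drawn, a [2+2] cycloaddition of a ketene with a carbonyl compound to a beta-lactone each time.

Same in both: the aldehyde on the left-hand side, with C2 double-bonded to O5 and a difluoroethyl chain on C2, and the ketene unit, with C7 double-bonded to C8 and to its own oxygen. Each left-hand side is two separate molecules, a ketene and that aldehyde. Each right-hand side is a single molecule, a beta-lactone: a four-membered ring of C7, C8, C2 and O5, with the carbonyl oxygen outside the ring on C7.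

Two bonds are new on the right-hand side: C8-C2 and C7-O5. As drawn, C8-C7 drops to a single bond, and C2-O5 drops to a single bond.

The one changed group sits on C8: a fluorine atom in the fluoro member, a methyl group in the methyl member. On the left-hand side, C8 is the ketene's end carbon, so the group stands directly on an atom whose bonds change, next to C7. On the right-hand side, it stands on the same atom, now a ring carbon bonded to C7 and C2, and the ring carbon next to it, C2, carries the difluoroethyl chain.

A reaction energy is, for both members, the difference between the separate, relaxed molecules of the two sides, left-hand side subtracted from right-hand side; two reaction energies within 1.0 kcal/mol of each other are too close to call; otherwise the more negative one is named as the lower; the four reaction energies are electronic energies, computed for the gas phase; structures are not part of the comparison: reactants and products are those optimised at B3LYP-D3(BJ)/def2-SVP for both levels.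

At B3LYP-D3(BJ)/def2-SVP the reaction energy of the fluoro member is -45.5 kcal/mol and that of the methyl member -35.0 kcal/mol; the fluoro member's reaction energy is the lower of the two, by 10.5 kcal/mol.

At ωB97M-V/def2-TZVP, -45.7 kcal/mol is computed as the reaction energy of the fluoro member, -35.6 kcal/mol as that of the methyl member; the fluoro member's reaction energy is the lower of the two, by 10.1 kcal/mol.

The difference, the methyl member's reaction energy less the fluoro member's, is what a formal exchange would cost or give: the methyl member's reaction forwards together with the fluoro member's backwards.

The fluoro member's reaction energy shifts by -0.2 kcal/mol between B3LYP-D3(BJ)/def2-SVP and ωB97M-V/def2-TZVP; the methyl member's shifts by -0.6 kcal/mol: the difference goes from +10.5 kcal/mol to +10.1 kcal/mol, a change of 0.4 kcal/mol.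

For 461 pairs from 357 reactions of the class, a reaction energy shifts by 0.8 kcal/mol in the median, a difference by 0.4 kcal/mol (sizes only); eight in ten differences change by 0.9 kcal/mol at most; of 393 pairs with a lower member at B3LYP-D3(BJ)/def2-SVP, that member is still the lower at ωB97M-V/def2-TZVP in 382, the other one in none, and the call is too close in 11; this pair is part of that count.

If the pair is a new one of this class, take the difference as it stands at B3LYP-D3(BJ)/def2-SVP and use that value at ωB97M-V/def2-TZVP: eight pairs out of ten stay within 0.9 kcal/mol; the ranking is kept in 382 of 393 ranked pairs; one reaction energy alone shifts by 0.8 kcal/mol in the median, at least double the 0.4 kcal/mol of a difference; the 0.9 kcal/mol reflects how the differences scatter, not how accurate either level is.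

Carried over unchanged, this pair's difference would be off by 0.4 kcal/mol, within the 0.9 kcal/mol allowed; at B3LYP-D3(BJ)/def2-SVP as at ωB97M-V/def2-TZVP, the lower reaction energy belongs to the fluoro member.

How often such an estimate holds was counted on some computed cases of the class; for further cases it may hold less often.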